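`COC(=O)[C:9]1=[C:5](C(F)F)[C@H:1]2O[C@@H:6]1[CH:7]=[CH:2]2`

I start with what is drawn. C9 carries the ester group. C5 carries the difluoromethyl group. C9 and C5 are joined by a ring double bond. C1 and C6 are the two carbons that hold the ring oxygen. C5 is bonded to C1, and C9 is bonded to C6. C2 and C7 share the other double bond of the bicycle. I write the step out: `COC(=O)[C:9]1=[C:5](C(F)F)[C@H:1]2O[C@@H:6]1[CH:7]=[CH:2]2>>COC(=O)[C:9]#[C:5]C(F)F.o1[cH:1][cH:2][cH:7][cH:6]1`. As drawn, from left to right, this step is a retro-Diels-Alder loss of an alkyne from a 7-oxanorbornadiene to a furan. So two bonds break, C1-C5 and C6-C9, and no bond forms. C1-C2 and C7-C6 gain double-bond character, C5-C9 rises to a triple bond, and C2-C7 drops to a single bond.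

Now, what should happen? The forecaster expected one stage through one saddle, with no intermediate. It reasoned that the ester group on C9 would conjugate with the developing pi system. The forecaster reasoned that the difluoromethyl group on C5 would withdraw inductively and stabilise partial charge much less. The forecaster concluded that C6-C9 should change before C1-C5. The forecaster assumed an endothermic step. It expected a late transition state for that reason. The forecaster judged the barrier by comparison with cycloreversions that unmask an aromatic diene.

I walk the path from the reactant end. Unless something else is named, barriers are counted from the minimum at the reactant end of the path and given in electronic energy, in the gas phase, at B3LYP-D3(BJ)/def2-SVP. By bond order is meant the Wiberg bond order in the IAO basis. The bonds to watch are C1-C5 and C6-C9. Once 3% of the stretch of the path in which the bonds change lies behind, the electronic energy at B3LYP-D3(BJ)/def2-SVP in the gas phase has come to 14.7 kcal/mol above the minimum at the reactant end of the path; C1-C5 measures 1.57 Å (bond order 0.92), C6-C9 measures 1.66 Å (0.87).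

Where does the transition state lie? The transition state lies at 53% of the stretch of the path in which the bonds change. The blind forecast that the transition state would be late does not hold: judged by how far the bond changes have come at the transition state, 60% on average (under 40% early, over 60% late), the transition state is central; the per cent of the stretch says where it lies on the way, which is another measure.

How high is the saddle? The calculation finds a barrier that comes to 41.8 kcal/mol above the minimum at the reactant end of the path, in electronic energy at ωB97M-V/def2-TZVP//B3LYP-D3(BJ)/def2-SVP in the gas phase. Beside it stands a barrier that comes to 35.5 kcal/mol above the minimum at the reactant end of the path, in electronic energy at B3LYP-D3(BJ)/def2-SVP in the gas phase. The blind forecast of 31.0 kcal/mol for the barrier in electronic energy above the minimum at the reactant end of the path at B3LYP-D3(BJ)/def2-SVP in the gas phase turned out 4.5 kcal/mol too low.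

As to the shape of the path, the blind forecast that the path would run in one stage holds: the path has a single stage.

Do C1-C5 and C6-C9 change together or one after the other? C6-C9 has made half of its change by 35% of the stretch of the path in which the bonds change; C1-C5 has made half of its change by 54% of that stretch. At the transition state, C1-C5 is less advanced than C6-C9. The blind forecast that C6-C9 would change before C1-C5 along the path has the numbers leaning in its favour: they put C6-C9 ahead, though not by enough on every measure for a firm call.

I read C1-C5 and C6-C9 once more. Once 98% of the stretch of the path in which the bonds change lies behind, the electronic energy at B3LYP-D3(BJ)/def2-SVP in the gas phase has come to 23.9 kcal/mol above the minimum at the reactant end of the path; C1-C5 measures 2.56 Å (bond order 0.07), C6-C9 measures 2.79 Å (0.04). At 98% of that stretch the path is not yet at its end: the energy there lies 6.8 kcal/mol above the minimum at the product end of the path. The calculation gives a 17.1 kcal/mol reaction energy between the minima at the two ends of the path, in electronic energy at B3LYP-D3(BJ)/def2-SVP in the gas phase.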